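On seeing `C[C@@H:1]1[CH2:8][C:9](=O)[C@@H:7]1C`, the forecaster thought of a four-membered ring that splits across itself. As drawn, C7-C1 breaks and C8-C9 breaks, and the fragments are `C[CH:7]=[C:9]=O` and `C[CH:1]=[CH2:8]`. No new bond forms between the fragments.

What has to be known about the two ring bonds? The forecaster reasoned that they are unlike each other. It reasoned that C7-C1 joins two methyl-bearing carbons, and that its cleavage should be helped by this substitution and by C7 coming into conjugation with the carbonyl group. The forecaster argued that C8-C9 would be the bond that forms first in the reverse direction, so in the forward direction it expected this bond to lag and to stay the shorter of the two at the saddle point. Both stretched lengths were guessed on that footing, with C7-C1 expected to be the longer.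

How high should the climb be? The forecaster reasoned that the small ring and the methyl groups would ease the opening of C7-C1. It also reasoned that two sigma bonds would have to give way before the new pi bonds pay back. The forecaster concluded that the barrier should be high. With one bond ahead and the other only partly gone, the forecaster judged that the transition state would be central.

Now the geometry, bond by bond. Where does C7-C1 start? The optimised ring has C7-C1 measuring 1.57 Å at the reactant end of the path, and at the saddle point the calculation finds C7-C1 measuring 2.72 Å at the transition state. On this distance, the forecast of 2.30 Å for C7-C1 came out 0.42 Å too short. The other ring bond is treated the same way: the starting structure has C8-C9 measuring 1.53 Å at the reactant end of the path, and the saddle point has C8-C9 measuring 1.72 Å at the transition state. The forecast of 2.00 Å for C8-C9 came out 0.28 Å too long.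

Lengths alone do not say how much bonding is left. A convention is needed for that: charges are IAO charges and bond orders are Wiberg bond orders in the IAO basis, at B3LYP-D3(BJ)/def2-SVP. By this count C7-C1 has made 74% of its change in bond order at the transition state, while C8-C9 has made 34% of its change in bond order. The two bonds that become pi bonds show a C7-C9 bond order of 1.41 and a C1-C8 bond order of 1.28. What do the two breaking bonds give as a whole? In the calculation on average the two breaking bonds stand at 54% of their change in bond order. As to where the saddle point lies on the path, the blind forecast that the transition state would be central holds: the saddle point is central.

The energy remains, and it needs its terms fixed: the level is ωB97M-V/def2-TZVP//B3LYP-D3(BJ)/def2-SVP in the gas phase and the energies are given in electronic energy, unless something else is named; a barrier is counted from the minimum at the reactant end of the path. How much depends on the functional? The answer is that with the saddle point and the minima on both sides kept as optimised at B3LYP-D3(BJ)/def2-SVP, the barrier in electronic energy above the minimum at the reactant end of the path in the gas phase comes to 52.9 kcal/mol at B3LYP-D3(BJ)/def2-SVP, 56.0 kcal/mol at M06-2X/def2-TZVP and 59.0 kcal/mol at ωB97M-V/def2-TZVP. For the height of the climb, the blind forecast of 55.0 kcal/mol for the barrier in electronic energy above the minimum at the reactant end of the path at ωB97M-V/def2-TZVP//B3LYP-D3(BJ)/def2-SVP in the gas phase came out 4.0 kcal/mol too low.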